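What does the transition state of the step `CS[C:2](=[S:9])[O:1][c:7]1cccc(-c2ccncc2)c1>>CS[C:2]([S:9][c:7]1cccc(-c2ccncc2)c1)=[O:1]` look like, and how high is its barrier?

C7 is a carbon of a benzene ring. A pyridine ring stands meta to C7 on that benzene ring, joined through the carbon para to the pyridine nitrogen. O1 links C7 to C2. C2 holds S9 by a double bond and also bears a methylthio group. In the product, S9 links C7 to C2, and C2 holds O1 by a double bond.

The step drawn here, read from left to right, is a 1,3 shift of an aryl group from oxygen to sulfur in O-aryl thiono compounds.

C7-S9 forms and C7-O1 breaks. In the same step, O1-C2 rises to a double bond and C2-S9 drops to a single bond.

By bond order is meant the Wiberg bond order in the IAO basis, by charge the IAO charge, at B3LYP-D3(BJ)/def2-SVP. How long are the two bonds at C7 in the transition state, how far has each come, and where on the path does this structure lie?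

The optimised structure has 2.31 Å for C7-S9 and 1.87 Å for C7-O1 at the transition state. The two ends of the path have a C7-O1 distance of 1.39 Å at the reactant end of the path and a C7-S9 distance of 1.79 Å at the product end of the path. The transition state has a single imaginary frequency of 562i cm-1. Which bond carries the motion in that mode? Here, C7-O1 makes up 73% of the stretching of the two forming and breaking bonds in the imaginary mode.

Now the bond orders. The calculation finds C7-S9 with a bond order of 0.52 at the transition state and C7-O1 with a bond order of 0.42. Around C2, the same structure has O1-C2 with a bond order of 1.43 and C2-S9 with a bond order of 1.32. As for progress, C7-S9 stands at 51% of its change in bond order, and C7-O1 stands at 55% of its change in bond order. Put side by side, at the transition state, C7-O1 and C7-S9 are about equally far along. The two forming and breaking bonds have made 53% of their change in bond order on average at the transition state, and this is a central transition state. Along the whole route, the path has a single stage.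

Which atoms give up electrons on the way to this structure, and which take them on? The sulfur shows S9 with a charge of -0.15 e at the reactant end of the path and S9 with a charge of -0.04 e at the transition state. The oxygen shows O1 with a charge of -0.29 e at the reactant end of the path and O1 with a charge of -0.37 e at the transition state. The migrating ring carbon shows C7 with a charge of 0.20 e at the reactant end of the path and C7 with a charge of 0.16 e at the transition state.

How high is the step, and where does it end? Unless the sentence names something else, read every energy as electronic energy at ωB97M-V/def2-TZVP on geometries from B3LYP-D3(BJ)/def2-SVP in the gas phase and every barrier as measured from the reactant at its lowest located minimum. The calculation assigns the step a barrier that comes to 41.4 kcal/mol above the reactant at its lowest located minimum, in electronic energy at ωB97M-V/def2-TZVP//B3LYP-D3(BJ)/def2-SVP in the gas phase. The step closes with a -15.0 kcal/mol reaction energy between the reactant and the product, each at its lowest located minimum, in electronic energy at ωB97M-V/def2-TZVP//B3LYP-D3(BJ)/def2-SVP in the gas phase.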